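One bond has to be made and one has to be broken in `C=[C:9]([C:2](N)=O)/[C:7](N)=[CH:4]\O>>C=[C:9]=[C:7](N)[CH:4](O)[C:2](N)=O`. C2-C4 forms. C2-C9 breaks. By its class are meant the steps of two public data sets, computed anew, that share its pattern of bonds formed, broken and changed in order between the same elements.

The reactant is an open-chain diene, with a four-carbon backbone that runs from the unlabelled methylene end through C9 and C7 to C4. C9 carries that methylene end by a double bond, and it also carries C2, the carbon of a primary amide group, which holds the carbonyl oxygen and an amino group. C7 stands next along the chain, joined to C9 by a single bond and to C4 by a double bond, and it has an amino group of its own. C4 is the other end of the backbone: it has one hydrogen and a hydroxyl group, so C7 and C4 make up an enol and an enamine on one double bond.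

The amide group passes from C9 to C4 as a unit, attached through C2. It keeps its carbonyl oxygen and its amino group, and no hydrogen changes place. C7-C9 rises to a double bond, and C7-C4 drops to a single bond. At the saddle point the reacting atoms C2, C4, C7 and C9 form a ring of four atoms. The product is an allene: the methylene end, C9 and C7 stand in a row joined by two double bonds, C7 keeps its amino group, and C4, now a saturated carbon, bears hydrogen, hydroxyl and the amide group.

Electronic energies in the gas phase, barriers from the minimum at the reactant end of the path; both levels on geometries from B3LYP-D3(BJ)/def2-SVP. 74.2 kcal/mol at B3LYP/def2-SVP, 74.7 kcal/mol at B3LYP-D3(BJ)/def2-SVP: this step's barrier moves by +0.5 kcal/mol between the two. Of its class 808 steps are computed alike: for them that move has a median of -0.4 kcal/mol, and eight of ten lie between -1.4 kcal/mol and +0.4 kcal/mol: this step lies over the upper end of that span. Between B3LYP/def2-SVP and B3LYP-D3(BJ)/def2-SVP the class's median move is small, -0.4 kcal/mol: on a next step of this class computed alike it is the allowance that counts: 1.0 kcal/mol around the barrier at B3LYP/def2-SVP with the median added, as in eight of ten or more of these steps. For this step the sum is 73.8 kcal/mol and the barrier at B3LYP-D3(BJ)/def2-SVP 74.7 kcal/mol: 0.9 kcal/mol apart, within the allowance; that allowance is the span's longer side: a step can lie beyond the nearer end of the span and within the allowance; without the median added the miss is 0.5 kcal/mol; this step is one of the 808 steps counted.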